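In `CC(=O)[C:5]#[N+:6][O-:2].CCN(C)[C:9]#[N:4]>>CCN(C)[c:9]1[o:2][n:6][c:5](C(C)=O)[n:4]1`, two bonds have to be made, C5-N4 and O2-C9, and none has to be broken outright. The step drawn here, read from left to right, is a 1,3-dipolar cycloaddition of a nitrile oxide to a nitrile. The nitrile oxide `CC(=O)[C:5]#[N+:6][O-:2]` supplies a chain of three reacting atoms: C5 is joined to N6 by a triple bond, and N6 is joined to O2 by a single bond. N6 carries the formal positive charge and O2 the formal negative charge, so the molecule is neutral overall. C5 bears an acetyl group and no hydrogen. The nitrile `CCN(C)[C:9]#[N:4]` supplies the triple bond N4-C9. N4 is a terminal nitrogen with no substituent, and C9 bears a tertiary amine nitrogen that carries an ethyl group and a methyl group. The pairing as drawn joins the carbon end of the chain, C5, to the terminal nitrogen N4, and the oxygen end, O2, to the substituted carbon C9. At the saddle point the reacting atoms C5, N6, O2, C9 and N4 form a ring of five atoms. The product contains a new five-membered ring, with the atoms in the sequence C9, O2, N6, C5, N4, and it carries no formal charges. C5-N6 and N4-C9, each drawn as a triple bond in its reactant, are now ring bonds. C5 now bears N6, N4 and the acetyl group, while C9 bears O2, N4 and the amine nitrogen. On geometries from B3LYP-D3(BJ)/def2-SVP throughout: electronic energies in the gas phase, with barriers from the separated molecules. From B3LYP-D3(BJ)/def2-SVP to ωB97M-V/def2-TZVP this step's barrier goes from 5.5 kcal/mol to 10.0 kcal/mol: by +4.5 kcal/mol. For that change the class's median is +3.8 kcal/mol over 56 steps computed alike; eight of ten lie between +3.1 kcal/mol and +4.5 kcal/mol; this step lies at the upper edge of that span. Add the class's median to a barrier at B3LYP-D3(BJ)/def2-SVP: in eight of ten or more of these steps the sum lay within 0.7 kcal/mol of the barrier at ωB97M-V/def2-TZVP; on a next step of the class allow for as much. On this step itself 5.5 kcal/mol with the median added gives 9.3 kcal/mol, 0.7 kcal/mol from the 10.0 kcal/mol at ωB97M-V/def2-TZVP: within that allowance; without the median added the miss is 4.5 kcal/mol; this step is itself among the 56 steps counted.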